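Let us put on the board what the forecaster could see: the drawn ring `[O:5]=[C:4]1[O:7][CH2:9][CH2:3][NH:8]1`, the three fragments it falls into, `C=O`, `C=N` and `[C-]#[O+]`, the list of bonds that change, and the method. What it could not see is any number of the calculation.

We read the drawing for ourselves. The ring has five atoms, and C4 carries the outside oxygen O5. Three ring bonds are given up in this step: C4-N8 breaks, C4-O7 breaks, and C3-C9 breaks. What stays of the ring are two pairs of atoms, N8 with C3 and O7 with C9, each ending doubly bonded, and C4 leaves with O5, their double bond becoming a triple bond.

Now the forecast. The forecaster reasoned that three strong single bonds are spent while only multiple-bond character is won back, so the barrier should be high. It reasoned that C4 is stabilised in the reactant by the lone pair on nitrogen and by the ring oxygen, and that giving up both bonds should be costly. The forecaster pictured C4 taking on a lone pair as it departs. It thought that nitrogen and oxygen would have to begin their double bonds to the methylene carbons in the same motion, and that the carbon-carbon bond should therefore stretch considerably. The forecaster judged the bond from C4 to nitrogen to be the stronger of the two at C4, and it expected that bond to be stretched less at the saddle point. From all this reorganisation the forecaster concluded that the transition state should lie late on the path.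

We turn to the calculation, geometry to begin with. In the ring we start from, the calculation gives a C4-N8 distance of 1.38 Å at the reactant end of the path, a C3-C9 distance of 1.54 Å and a C4-O7 distance of 1.37 Å. At the saddle point it finds lengths of 1.74 Å for C4-N8 and 2.32 Å for C3-C9 and 2.07 Å for C4-O7 at the transition state. On the shape of the path, the path runs in one stage.

How far has each bond gone? A word on the measures: the bond orders are of Wiberg's kind, in the IAO basis and the charges are IAO charges, at B3LYP-D3(BJ)/def2-SVP. By that count, C4-N8 stands at 42% of its change in bond order at the transition state, while C3-C9 stands at 73% of its change in bond order and C4-O7 stands at 75% of its change in bond order. On the two bonds at C4, at the transition state, C4-O7 is further along than C4-N8. Over the whole set, on average the three breaking bonds stand at 63% of their change in bond order at the transition state, and the calculation gives a synchronicity of 0.83 at the transition state. The bonds that stay show an N8-C3 bond order of 1.53 at the transition state, a C9-O7 bond order of 1.65 and an O5-C4 bond order of 2.22.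

Now we need the energy, and its convention comes with it: unless something else is named, an energy here is an electronic energy at ωB97M-V/def2-TZVP on geometries from B3LYP-D3(BJ)/def2-SVP in the gas phase, and a barrier is counted from the minimum at the reactant end of the path. For the climb to this saddle point the calculation gives a barrier of 101.0 kcal/mol in electronic energy above the minimum at the reactant end of the path at ωB97M-V/def2-TZVP//B3LYP-D3(BJ)/def2-SVP in the gas phase. For the whole step it gives a reaction energy of 56.2 kcal/mol in electronic energy between the minima at the two ends of the path at ωB97M-V/def2-TZVP//B3LYP-D3(BJ)/def2-SVP in the gas phase.

That leaves the guesses, one at a time. On the place of the saddle point: the blind forecast that the transition state would be late holds: this is a late transition state. On the bond from C4 to nitrogen: the blind forecast of 1.90 Å for C4-N8 at the transition state came out 0.16 Å too long. On the carbon-carbon bond: the forecast of 2.10 Å for C3-C9 came out 0.22 Å too short. On the height of the climb: the blind forecast of 75.0 kcal/mol for the barrier in electronic energy above the minimum at the reactant end of the path at ωB97M-V/def2-TZVP//B3LYP-D3(BJ)/def2-SVP in the gas phase came out 26.0 kcal/mol too low.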